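Five atoms make up the ring in which the bonds change at the saddle point of `C[Si](C)(C)[C:7](C)=[N+:8]=[N-:4].Cl[C:2]#[CH:3]>>C[Si](C)(C)[C@:7]1(C)[N:8]=[N:4][CH:3]=[C:2]1Cl`: C7, N8, N4, C3 and C2. C7 carries a methyl group and a trimethylsilyl group and is the carbon end of the diazo unit, and N4 is its terminal nitrogen. C2 carries the chlorine atom and C3 the hydrogen atom of the alkyne. Two bonds form: C7-C2 and N4-C3. C7-N8 drops to a single bond, and C2-C3, drawn as a triple bond on the left, stands as a double bond in the product. C7 keeps both of its groups and becomes a ring carbon bound to N8 and C2. The step drawn here, read from left to right, is a 1,3-dipolar cycloaddition of a diazo compound to an alkyne.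

The saddle point and the minima on both sides were optimised at B3LYP-D3(BJ)/def2-SVP, and every other level enters as a single point on those structures. How high is the saddle point above the two separated molecules, what energy separates the two sides of the step, and how far do these numbers differ from level to level? Barriers are counted from the separated molecules; unless something else is named they are given in electronic energy, in the gas phase, at B3LYP-D3(BJ)/def2-SVP. The climb to the saddle point comes out as an 8.8 kcal/mol barrier in electronic energy above the separated molecules at B3LYP-D3(BJ)/def2-SVP in the gas phase. The step as a whole has a -64.4 kcal/mol reaction energy in electronic energy between the separate, relaxed molecules of the two sides at B3LYP-D3(BJ)/def2-SVP in the gas phase.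

Next in line is B3LYP/def2-SVP, with the same basis set. For the saddle point, this single point yields an 18.4 kcal/mol barrier in electronic energy above the separated molecules at B3LYP/def2-SVP//B3LYP-D3(BJ)/def2-SVP in the gas phase. For the whole step it yields a -54.4 kcal/mol reaction energy in electronic energy between the separate, relaxed molecules of the two sides at B3LYP/def2-SVP//B3LYP-D3(BJ)/def2-SVP in the gas phase. Going from B3LYP-D3(BJ)/def2-SVP to B3LYP/def2-SVP//B3LYP-D3(BJ)/def2-SVP, in electronic energy in the gas phase, raises the barrier, counted from the separated molecules, by 9.6 kcal/mol.

Two further levels change both the functional and the basis set. Take ωB97X-D/def2-TZVP: the saddle point here carries a 16.8 kcal/mol barrier in electronic energy above the separated molecules at ωB97X-D/def2-TZVP//B3LYP-D3(BJ)/def2-SVP in the gas phase. The two sides of the step are separated by a -62.6 kcal/mol reaction energy in electronic energy between the separate, relaxed molecules of the two sides at ωB97X-D/def2-TZVP//B3LYP-D3(BJ)/def2-SVP in the gas phase. Going from B3LYP-D3(BJ)/def2-SVP to ωB97X-D/def2-TZVP//B3LYP-D3(BJ)/def2-SVP, in electronic energy in the gas phase, raises the barrier, counted from the separated molecules, by 8.0 kcal/mol.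

The remaining level is ωB97M-V/def2-TZVP. Its single point on the saddle point yields a 13.8 kcal/mol barrier in electronic energy above the separated molecules at ωB97M-V/def2-TZVP//B3LYP-D3(BJ)/def2-SVP in the gas phase. The whole step then has a -65.3 kcal/mol reaction energy in electronic energy between the separate, relaxed molecules of the two sides at ωB97M-V/def2-TZVP//B3LYP-D3(BJ)/def2-SVP in the gas phase. Going from B3LYP-D3(BJ)/def2-SVP to ωB97M-V/def2-TZVP//B3LYP-D3(BJ)/def2-SVP, in electronic energy in the gas phase, raises the barrier, counted from the separated molecules, by 5.1 kcal/mol.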